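Bonds to make and break, straight from the drawing: `C[C:5](C)=[CH:1][CH2:7][S@:4](C)=[N:6]C(=O)C1CC1>>C[C:5](C)([CH:1]=[CH2:7])[N:6](C(=O)C1CC1)[S:4]C`. As drawn, from left to right, this step is a [2,3] rearrangement of an allyl sulfilimine to an N-allyl sulfenamide. C5-N6 is the new bond on the product side, and C7-S4 is the bond that is gone. The reactant is a sulfilimine: S4 carries a methyl group, is drawn with a double bond to N6, and holds the allyl chain through its methylene carbon C7. C1 is the CH carbon of that chain, and it shares the alkene with C5. C5, the other end of the chain, bears two methyl groups and no hydrogen. N6 bears a cyclopropanecarbonyl group. S4 is drawn with a defined configuration on the left, and the right side has no stereo mark there. The product is a sulfenamide and an isomer of the reactant, and both are drawn as neutral molecules with no formal charges. C5-C1 drops to a single bond, and C1-C7 rises to a double bond, which leaves a terminal vinyl group with C7 as its methylene end. C5 is now a quaternary carbon, with the new bond to N6 beside the two methyl groups and the vinyl group. The sulfur-nitrogen link is drawn single on this side, and N6 has three single bonds: to C5, to S4 and to the carbonyl carbon. In this class one molecule becomes another; everything here is at B3LYP-D3(BJ)/def2-SVP in the gas phase, the geometries and harmonic frequencies too; both reaction energies are differences between the reactant and the product, each at its lowest located minimum, product side less reactant side. This step's reaction energy: -17.2 kcal/mol in electronic energy, -16.7 kcal/mol with zero-point energy; the correction is +0.5 kcal/mol. With the count of molecules unchanged no vibration is won from free motion or lost to it; each vibration holds zero-point energy even at absolute zero, and the correction comes from how stiff the vibrations are on either side. Over all 17,607 computed steps in which one molecule becomes another, whatever their class, none larger than 26 non-hydrogen atoms, the corrections have their median at 0.0 kcal/mol; -0.9 kcal/mol to +1.9 kcal/mol holds four in five; a step of an unknown class can go by the rule by the count of molecules: its electronic reaction energy alone, with a margin of 1.9 kcal/mol. +1.1 kcal/mol is the median correction of 70 counted steps of this one class; four in five of them lie from +0.6 kcal/mol to +1.3 kcal/mol; this step lies under that range. The class's own rule puts the reaction energy with zero-point energy of a further step of the class at its electronic reaction energy plus 1.1 kcal/mol, margin 0.5 kcal/mol, that range's farthest reach from its median, which covers at least four in five of the counted steps; such a margin covers the correction alone and says nothing of how accurate either reaction energy is. This step by the count of molecules: -17.2 kcal/mol unchanged, against -16.7 kcal/mol from the calculation, a gap of 0.5 kcal/mol, inside the count's margin of 1.9 kcal/mol. With the class known, -17.2 kcal/mol plus 1.1 kcal/mol comes to -16.1 kcal/mol, which leaves 0.6 kcal/mol to the computed -16.7 kcal/mol, outside the class's margin of 0.5 kcal/mol; on this step the rule by the count of molecules is the closer of the two. Oxidised sulfur needs a larger basis than def2-SVP. This step's electronic reaction energy is better taken from ωB97M-V/def2-TZVP, which on the same geometries gives -11.0 kcal/mol.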